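What does it take to get from left to right in `CC(C)C(C(C)C)[S@H+:4][SiH2-:1]>>CC(C)C(C(C)C)[S:4][SiH3:1]`? As drawn, from left to right, this step is a shift of a hydrogen from sulfur to silicon in the Lewis adduct of a silylene with a single thiol molecule, the second half of the insertion into the S-H bond, computed in the gas phase.

Start with what the drawing shows. S4 carries H4, Si1 and a carbon bearing two isopropyl groups. Si1 holds two hydrogens of its own and a formal minus charge, and S4 has a formal plus. The bond to break is S4-H4, and the bond to form is Si1-H4. On the right-hand side both formal charges are gone, and Si1 holds three hydrogens. H4 travels between two atoms that stay bonded to each other.

That leaves three questions for the saddle point. How far has H4 got between its two atoms? Has one bond moved on further than the other? And what becomes of the drawn plus and minus?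

H4 starts out with an S4-H4 distance of 1.35 Å at the reactant end of the path and ends up with an Si1-H4 distance of 1.49 Å at the product end of the path. The optimised transition state has 1.65 Å for Si1-H4 and 1.62 Å for S4-H4 at the transition state. To judge progress and charge, note that by bond order is meant the Wiberg bond order in the IAO basis, by charge the IAO charge, at B3LYP-D3(BJ)/def2-SVP. Si1-H4 has covered 58% of the way to its product bond order at the transition state, and S4-H4 has covered 57% of the way to its product bond order. Si1-H4 and S4-H4 are about equally far along at the transition state. The transition state is central, and along the path the bonds change in one stage. The bond between the two heavy atoms, drawn single on both sides, stands at a bond order of 0.80 for Si1-S4 at the transition state.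

Now the drawn charges. Si1 carries -0.07 e on Si1 at the reactant end of the path and 0.17 e on Si1 at the transition state. S4 carries 0.18 e on S4 at the reactant end of the path and -0.06 e on S4 at the transition state.

That brings us back to the opening question, the cost of the crossing. Unless the sentence names something else, read every energy as electronic energy with zero-point energy at ωB97X-D/def2-SVP on geometries from B3LYP-D3(BJ)/def2-SVP in the gas phase and every barrier as measured from the reactant at its lowest located minimum. In the calculation, getting from left to right takes a 14.3 kcal/mol barrier above the reactant at its lowest located minimum, in electronic energy with zero-point energy at ωB97X-D/def2-SVP//B3LYP-D3(BJ)/def2-SVP in the gas phase. At the right-hand end the calculation has a reaction energy that comes to -45.8 kcal/mol between the reactant and the product, each at its lowest located minimum, in electronic energy with zero-point energy at ωB97X-D/def2-SVP//B3LYP-D3(BJ)/def2-SVP in the gas phase.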